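The forecaster could see the structures, the bonds that change, the level and the medium. It could see no number of the calculation. I put myself in that seat and start from the drawing, and I commit to each line before I look at any result.

`CN(C)C(=O)[C@H:1]([C:8]#[CH:5])[O:3][S:7]C>>CN(C)C(=O)[CH:1]=[C:8]=[CH:5][S@@:7](C)=[O:3]`

The step drawn here, read from left to right, is a [2,3]-sigmatropic rearrangement of a propargylic sulfenate to an allenyl sulfoxide.

I read the atoms one at a time. C1 carries the dimethylamide group, a hydrogen and the alkyne. O3 joins C1 to S7, and S7 carries a methyl group. C8 and C5 are the alkyne carbons, and C5 is the terminal one, with its hydrogen. On the right side, C1, C8 and C5 make up the allene. S7 is now bonded to C5, and O3 stays on S7 as the sulfoxide oxygen.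

I write down the drawn changes. C5-S7 forms. C1-O3 breaks. C8-C1 rises to a double bond. C5-C8 drops to a double bond. O3-S7 rises to a double bond. At the transition state the reacting atoms form a ring of five atoms: C1, O3, S7, C5 and C8.

Now the forecaster's line of thought. The forecaster pictured electrons flowing around that ring in one cyclic motion. It reasoned that no charged intermediate would be needed. The forecaster reasoned that C1 would take on carbanionic character as C1-O3 stretched. It thought the amide carbonyl would delocalize that character. It thought sulfur would take on cationic character. The forecaster reasoned that the methyl group and the oxygen could support sulfur. The forecaster argued that this polarization should let bond breaking at C1 run somewhat ahead of bond formation at C5. It expected the same polarization to lower the barrier. The forecaster guessed a figure for the barrier on that reasoning. It expected C1-O3 to be considerably stretched at the transition state. It expected C5-S7 to stay outside a full bond but within strong interaction. The forecaster concluded that breaking somewhat advanced and forming somewhat behind would make the geometry central.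

Now the calculation. I begin with the breaking bond. It starts from a C1-O3 distance of 1.43 Å at the reactant end of the path. It then opens to a C1-O3 distance of 1.95 Å at the transition state. The forecast of 2.05 Å for C1-O3 turned out 0.10 Å too long, which counts as a hit.

Next come S7 and C5. The calculation puts that pair at a C5-S7 distance of 1.84 Å at the product end of the path and a C5-S7 distance of 2.55 Å at the transition state. The forecast of 2.45 Å for C5-S7 turned out 0.10 Å too short, which counts as a hit.

How far have the bonds come? For that question, the bond orders are of Wiberg's kind, in the IAO basis and the charges are IAO charges, at B3LYP-D3(BJ)/def2-SVP. The two drawn bonds stand at a bond order of 0.26 for C5-S7 at the transition state and a bond order of 0.44 for C1-O3. Around them I read a bond order of 1.34 for C8-C1, a bond order of 1.13 for O3-S7 and a bond order of 2.51 for C5-C8. C5-S7 has made 31% of its change in bond order. C1-O3 has made 53% of its change in bond order. The two forming and breaking bonds have made 42% of their change in bond order on average. At the transition state, C5-S7 is less advanced than C1-O3. The structure has a synchronicity of 0.74 at the transition state. Along the path the bonds change in one stage. The blind forecast that the transition state would be central holds: the transition state is central.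

That leaves the energies. Here the level is ωB97M-V/def2-TZVP//B3LYP-D3(BJ)/def2-SVP in the gas phase, energies are told in electronic energy and a barrier is measured from the minimum at the reactant end of the path, save where something else is named. I take the whole step once: it comes with a reaction energy of -8.9 kcal/mol at ωB97M-V/def2-TZVP//B3LYP-D3(BJ)/def2-SVP in the gas phase, in electronic energy, between the minima at the two ends of the path.

Does the medium move the climb? Going from the gas phase to the SMD (solvation model based on density) continuum model of acetonitrile at B3LYP-D3(BJ)/def2-SVP, in electronic energy, lowers the barrier, counted from the reactant at its lowest located minimum, by 2.1 kcal/mol. Going from the gas phase to the SMD (solvation model based on density) continuum model of toluene at B3LYP-D3(BJ)/def2-SVP, in electronic energy, moves the barrier, counted from the reactant at its lowest located minimum, by 1.0 kcal/mol: the two values count as about the same.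

Now the climb itself. Keeping the structures of the saddle point and of the minima on both sides as B3LYP-D3(BJ)/def2-SVP gave them, the barrier in electronic energy above the minimum at the reactant end of the path in the gas phase is 19.1 kcal/mol at B3LYP-D3(BJ)/def2-SVP, 26.5 kcal/mol at M06-2X/6-311+G(d,p), 15.7 kcal/mol at PBE0-D3(BJ)/def2-TZVP, 26.4 kcal/mol at ωB97X-D/def2-SVP and 22.4 kcal/mol at ωB97M-V/def2-TZVP. The blind forecast of 17.0 kcal/mol for the barrier in electronic energy above the minimum at the reactant end of the path at ωB97M-V/def2-TZVP//B3LYP-D3(BJ)/def2-SVP in the gas phase turned out 5.4 kcal/mol too low.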